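Here is your molecule: `n1[c:1](cccc1)[NH:3][C:4]([c:6]1n(nc(c1)C(C)(C)C)Cc1ccccc1)=[O:2]`. Begin at the tert-butyl group, cross the pyrazole ring to C6, and note the benzyl group on the ring nitrogen beside it. From C6 you step to the carbonyl carbon C4, which holds O2, and then on to N3, which holds H3 and C1 of a pyridine ring. No bond forms or breaks: this is a rotation about the carbon-nitrogen bond of an N-aryl amide. The axis is C4-N3: H3 and the pyridine ring travel round it, while O2 and the pyrazole ring, with its tert-butyl and benzyl groups, stay on the carbonyl side. The origin of both geometries and energies is OrbMol v2, which is a neural network potential. The drawing leaves some questions open, and you can take them in turn.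

Which group faces O2 at each end? At the outset C1 stands on the side of O2, and at the finish H3 does. How far does each group on N3 travel? At the outset the dihedral angle O2-C4-N3-H3 is about -175°, at the top 75°, at the finish about 15°. The torsion angle O2-C4-N3-C1 is about 5° at the outset, -57° at the top and about -160° at the finish. Where do those groups stand when the motion is halfway? At the top both groups on N3 lean toward O2, one on each face of the carbonyl plane. What happens to the axis itself? C4-N3 runs from 1.36 Å at the outset to 1.44 Å at the top and to 1.37 Å at the finish. And what of N3? At the top the angle sum at N3 comes to about 340°; it is 360° at the outset and 360° at the finish. Do the other bonds on C4 respond? C4-C6 is 1.48 Å at the outset, 1.46 Å at the top and 1.48 Å at the finish. C4-O2 reads 1.21 Å at the top, against 1.22 Å at the outset and 1.22 Å at the finish.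

Now, what does the trip cost you? Gas-phase electronic energy is meant, counted from the starting form, if nothing else is said. This step carries a barrier of 13.0 kcal/mol in electronic energy. The path began from one starting conformer. The end lies 2.7 kcal/mol above the start in electronic energy. From there you face a return barrier of 10.3 kcal/mol in electronic energy. With heat and entropy counted, you read 13.2 kcal/mol as the free energy of activation at 298 K and one atmosphere (Grimme's treatment of low modes). OrbMol v2 imitates ωB97M-V with def2-TZVPD. The free energy of the step at 298 K comes to 3.0 kcal/mol. Only one of the two paths over the top was computed.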